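Which bonds change in the step `[BH3-:6][NH3+:4].CS(=O)(=O)/[N:7]=[CH:3]/C>>[BH2:6][NH2:4].CS(=O)(=O)[NH:7][CH2:3]C`, and how high is its barrier? On the left, `[BH3-:6][NH3+:4]` has boron B6 bonded to nitrogen N4: B6 bears three hydrogens, H6 among them, and a formal negative charge, while N4 bears three hydrogens, H4 among them, and a formal positive charge. Its partner `CS(=O)(=O)/[N:7]=[CH:3]/C` is a sulfonyl imine: C3 bears a methyl group and one hydrogen and is double-bonded to N7, and N7 bears a methylsulfonyl group through sulfur, which also carries two oxygens and a methyl group. The step drawn here, read from left to right, is a transfer of two hydrogens from an amine borane to an imine.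

The two hydrogens that change places are H6, on B6, and H4, on N4. They start on two bonded atoms of the first molecule, and they end on two bonded atoms of the second. H6 moves from boron to the carbon end of the double bond, and H4 moves from nitrogen to the nitrogen end of the same double bond. Two bonds form, H6-C3 and H4-N7, and two break, B6-H6 and H4-N4. C3-N7 drops to a single bond. The methyl group on C3, the hydrogen already on C3 and the whole methylsulfonyl group stand on no list of changing bonds. What is new in `CS(=O)(=O)[NH:7][CH2:3]C` is that C3 now bears two hydrogens beside its methyl group, and N7 bears one hydrogen beside the sulfonyl group. In `[BH2:6][NH2:4]`, B6 and N4 each bear two hydrogens, and both atoms are neutral as drawn.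

On geometries from B3LYP-D3(BJ)/def2-SVP throughout: electronic energies in the gas phase, with barriers from the complex of the two partners. The barriers here count from the complex to which the two molecules first bind: at M06-2X/def2-TZVP it lies 12.0 kcal/mol below them, and from them the barrier would read -1.2 kcal/mol, a negative number. From M06-2X/def2-TZVP to ωB97M-V/def2-TZVP this step's barrier goes from 10.8 kcal/mol to 12.5 kcal/mol: by +1.7 kcal/mol. The 55 steps of its class computed alike show +2.0 kcal/mol in the median for that change, eight of ten between +1.4 kcal/mol and +2.6 kcal/mol: this step lies inside that span. The barrier at M06-2X/def2-TZVP with the class's median added came within 0.6 kcal/mol of the barrier at ωB97M-V/def2-TZVP in eight of ten or more of these steps: allow for as much on a next step of the class. On this step itself 10.8 kcal/mol with the median added gives 12.8 kcal/mol, 0.3 kcal/mol from the 12.5 kcal/mol at ωB97M-V/def2-TZVP: within that allowance; taken as it is, the barrier at M06-2X/def2-TZVP misses that at ωB97M-V/def2-TZVP by 1.7 kcal/mol; this step is one of the 55 steps counted.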